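Here is the compound: `c1[c:4]([c:9](-[n:7]2[c:2]3c(c(NC(C4CC4)C4CC4)nc([n:6]3)C)n[c:5]2[CH3:10])[cH:1]cc1OC(F)F)[O:8]C`. Start at the methyl group on the six-membered ring of the purine core and walk round it. Two ring nitrogens sit on either side of the carbon bearing that methyl group, and N6 is the one bonded to C2. The next carbon along carries an amino group, whose nitrogen holds a carbon bearing two cyclopropyl rings. The six-membered ring shares an edge with the five-membered ring, and C2 belongs to both. Carry on from C2 to N7, with C5 as its other neighbour outside the fusion. From N7 a single bond runs out to C9 of a benzene ring, which has a difluoromethoxy group on the carbon opposite C9. That bond, N7-C9, is the moving part.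

The step is a rotation around the bond that joins two aromatic rings, by way of the flat form. Of the four atoms beside the axis, C4 bears a methoxy group, C1 bears a hydrogen, C5 bears a methyl group and C2 belongs to a fused ring. The drawing leaves some things open. Which atoms go by each other, how far do the rings turn, what comes nearest on each edge, and what does the trip cost? A neural network potential named OrbMol v2 yielded both energies and geometries. Going through the plane brings C5 past C1 and C2 past C4. Take the shape first. The twist of one ring against the other moves from about 75° through 1° at the saddle point to about 75°. The torsion angle C5-N7-C9-C4 measures 180° at the saddle. N7-C9 is 1.42 Å at the start, 1.46 Å at the saddle point and 1.42 Å at the end. The angle N7-C9-C4 runs from 119° through 125° in the transition structure to 119°. The potential approximates ωB97M-V/def2-TZVPD. Now look along each edge of the passage. On the edge where C5 faces C1, the closest contact at the transition state is H10···H1 at 1.88 Å. On the edge where C2 faces C4, the closest contact at the transition state is N6···O8 at 2.51 Å. Values are gas-phase electronic energy, counted from the starting form. The molecule makes a climb of 24.1 kcal/mol to the saddle point. The barrier comes from a single initial conformer. The end minus the start is 0.2 kcal/mol, too little to call one the lower. The passage with C5 facing C4 was not computed.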